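`[H]/N=[C:9](\C[O:5][CH3:3])[N:1](C)C`

Count the ring before trusting anything else. At the saddle point the reacting atoms form a ring of five: N1, C9, the methylene carbon next to it, O5, and the migrating methyl carbon C3. The reactant `[H]/N=[C:9](\C[O:5][CH3:3])[N:1](C)C` carries that methyl group on the ether oxygen O5. The product `[H]/N=[C:9](\C[O-:5])[N+:1](C)(C)[CH3:3]` carries it on N1, which then has a formal positive charge, while O5 is left with a formal negative one. Read off the drawings, C3-O5 breaks and C3-N1 forms, both in the same step, inside one molecule. The whole change is `[H]/N=[C:9](\C[O:5][CH3:3])[N:1](C)C>>[H]/N=[C:9](\C[O-:5])[N+:1](C)(C)[CH3:3]`.

What has to be known next? How high is the saddle point above the reactant, and how much does that height depend on the level at which it is evaluated? A convention comes before any number: what follows is electronic energy at B3LYP-D3(BJ)/def2-SVP in the gas phase wherever nothing else is named, with each barrier counted from the minimum at the reactant end of the path. The saddle point and the minima on both sides were optimised at B3LYP-D3(BJ)/def2-SVP, and every other level is a single point on those structures.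

Start with the term that can be switched off within the geometry's own level. What does it do here? The calculation finds that at B3LYP-D3(BJ)/def2-SVP, in electronic energy, the D3(BJ) dispersion term lowers the barrier, counted from the minimum at the reactant end of the path, by 2.4 kcal/mol.

Then the change of level proper. What happens on the way to the second level? Here going from B3LYP-D3(BJ)/def2-SVP to M06-2X/def2-TZVP//B3LYP-D3(BJ)/def2-SVP, in electronic energy in the gas phase, raises the barrier, counted from the minimum at the reactant end of the path, by 4.6 kcal/mol. And to the third? In that case going from B3LYP-D3(BJ)/def2-SVP to ωB97M-V/def2-TZVP//B3LYP-D3(BJ)/def2-SVP, in electronic energy in the gas phase, raises the barrier, counted from the minimum at the reactant end of the path, by 1.8 kcal/mol.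

How high, then, is the barrier itself at each of these levels? Level by level, with the saddle point and the minima on both sides kept as optimised at B3LYP-D3(BJ)/def2-SVP, the barrier in electronic energy above the minimum at the reactant end of the path in the gas phase comes to 77.5 kcal/mol at B3LYP-D3(BJ)/def2-SVP, 79.8 kcal/mol at B3LYP/def2-SVP, 82.1 kcal/mol at M06-2X/def2-TZVP and 79.2 kcal/mol at ωB97M-V/def2-TZVP.

One question remains: where does the product minimum lie relative to the reactant minimum? The geometry's own level yields a reaction energy in electronic energy between the minima at the two ends of the path at B3LYP-D3(BJ)/def2-SVP in the gas phase that comes to 46.1 kcal/mol. Leaving out the dispersion term, one obtains a reaction energy in electronic energy between the minima at the two ends of the path at B3LYP/def2-SVP//B3LYP-D3(BJ)/def2-SVP in the gas phase that comes to 48.7 kcal/mol. The second level returns a reaction energy in electronic energy between the minima at the two ends of the path at M06-2X/def2-TZVP//B3LYP-D3(BJ)/def2-SVP in the gas phase that comes to 45.0 kcal/mol. The third comes with a reaction energy in electronic energy between the minima at the two ends of the path at ωB97M-V/def2-TZVP//B3LYP-D3(BJ)/def2-SVP in the gas phase that comes to 44.0 kcal/mol.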